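One bond has to be made and one has to be broken in `C[S:2][O:8][CH2:3][C:9]#[C:1]c1ccccc1F>>C[S@@:2](=[O:8])[C:1](c1ccccc1F)=[C:9]=[CH2:3]`: C1-S2 forms and C3-O8 breaks. In the reactant, S2 carries a methyl group and is bonded to O8. O8 is bonded to the methylene carbon C3, and C3 is bonded to C9, which is joined by a triple bond to C1, the carbon that bears the fluorinated benzene ring. In the product, S2 carries the methyl group, O8 and C1, while C1, C9 and C3 form a chain of two double bonds that ends in a methylene end. Three further bonds are therefore drawn differently on the two sides. O8-S2 rises to a double bond, and C9-C3 rises to a double bond. C1-C9 is drawn as a triple bond in the reactant and as a double bond in the product.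

As drawn, from left to right, this step is a [2,3]-sigmatropic rearrangement of a propargylic sulfenate to an allenyl sulfoxide.

The saddle point and the minima on both sides were optimised at B3LYP-D3(BJ)/def2-SVP in the gas phase. At the saddle point, the reacting atoms S2, O8, C3, C9 and C1 form a ring of five atoms. Every other level here is a single point on those geometries. How high is the barrier at the level of the geometry? What barrier does each single point give? What reaction energy belongs to each level? By how much does each single-point barrier differ from the barrier at the level of the geometry?

Energies are given in electronic energy at B3LYP-D3(BJ)/def2-SVP in the gas phase and a barrier is counted from the reactant at its lowest located minimum, unless something else is named. For this step the calculation gives a barrier of 22.1 kcal/mol at B3LYP-D3(BJ)/def2-SVP in the gas phase, in electronic energy, above the reactant at its lowest located minimum. The first single point on those geometries yields a barrier of 28.5 kcal/mol at M06-2X/6-311+G(d,p)//B3LYP-D3(BJ)/def2-SVP in the gas phase, in electronic energy, above the reactant at its lowest located minimum. The second single point yields a barrier of 29.1 kcal/mol at ωB97X-D/def2-SVP//B3LYP-D3(BJ)/def2-SVP in the gas phase, in electronic energy, above the reactant at its lowest located minimum.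

Now the two minima. At the level of the geometry, the step carries an 8.0 kcal/mol reaction energy at B3LYP-D3(BJ)/def2-SVP in the gas phase, in electronic energy, between the reactant and the product, each at its lowest located minimum. The first single point yields a 10.0 kcal/mol reaction energy at M06-2X/6-311+G(d,p)//B3LYP-D3(BJ)/def2-SVP in the gas phase, in electronic energy, between the reactant and the product, each at its lowest located minimum. The second single point yields a 10.4 kcal/mol reaction energy at ωB97X-D/def2-SVP//B3LYP-D3(BJ)/def2-SVP in the gas phase, in electronic energy, between the reactant and the product, each at its lowest located minimum.

Each single-point barrier can now be laid beside the barrier at the level of the geometry. From B3LYP-D3(BJ)/def2-SVP to M06-2X/6-311+G(d,p)//B3LYP-D3(BJ)/def2-SVP the barrier, counted from the reactant at its lowest located minimum, rises by 6.4 kcal/mol; both barriers are in electronic energy in the gas phase. For the second single point, from B3LYP-D3(BJ)/def2-SVP to ωB97X-D/def2-SVP//B3LYP-D3(BJ)/def2-SVP the barrier, counted from the reactant at its lowest located minimum, rises by 7.0 kcal/mol; both barriers are in electronic energy in the gas phase. Outside that comparison, ωB97M-V/def2-TZVP, which benchmarks usually find more accurate, gives this step a barrier of 23.5 kcal/mol and a reaction energy of -1.3 kcal/mol on the same geometries. By experiment this kind of rearrangement runs downhill, even where a calculation makes it uphill: in solution, propargylic sulfenates as a rule turn wholly into the allenyl sulfoxides.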